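The bonds to track in `CCC(=O)[N:2]=[S@@:3](c1ccccc1)[CH2:4][CH3:1]>>CCC(=O)[NH:2][S:3]c1ccccc1.[CH2:4]=[CH2:1]`: H1-N2 forms, and H1-C1 and C4-S3 break. As drawn, from left to right, this step is a syn elimination of a sulfilimine over five centres, the nitrogen taking the beta hydrogen, giving an alkene and a sulfenamide. On the left stands one molecule, the sulfilimine. Its S3 carries three groups: a phenyl ring, an ethyl group bonded through C4, and N2, drawn with a double bond to S3. S3 is drawn with a defined configuration. N2 carries a propanoyl group through the carbonyl carbon and has no hydrogen in the drawing. In the ethyl group, C4 is the methylene end and C1 the methyl end, with H1 as one of its three hydrogens. Read in a row, N2, S3, C4, C1 and H1 are linked one to the next. On the right stand two molecules. H1-N2 is new in the sulfenamide, whose N2 carries the former H1, the propanoyl group and S3, now drawn with a single bond. S3 there has two neighbours, N2 and the phenyl ring, and its configuration mark is gone. H1-C1 and C4-S3 are gone. The second molecule is ethene, the alkene, made of C4 and C1 with their remaining hydrogens; C1-C4 rises to a double bond. Both levels are run on one set of geometries, from B3LYP-D3(BJ)/def2-SVP; the energies are electronic, in the gas phase; reaction energies are differences between the separate, relaxed molecules of the two sides. This step's reaction energy is -0.9 kcal/mol at M06-2X/def2-TZVP and 0.6 kcal/mol at ωB97M-V/def2-TZVP; that is a shift of +1.5 kcal/mol; so the reaction energy changes sign with the level. Among the 39 steps counted for this class, shifts run from +0.5 kcal/mol to +1.5 kcal/mol in eight cases of ten, with a median of +1.1 kcal/mol; this step is among those counted and lies at the upper end of that span. Given a further step of the class, add 1.1 kcal/mol to its reaction energy at M06-2X/def2-TZVP to estimate the one at ωB97M-V/def2-TZVP, with a margin of 0.6 kcal/mol (how far the span above reaches from its median); what the margin covers is the shift's spread among the counted steps, not the error of either level. For this step the rule yields -0.9 kcal/mol plus 1.1 kcal/mol, that is 0.2 kcal/mol, against 0.6 kcal/mol at ωB97M-V/def2-TZVP, a gap of 0.4 kcal/mol, inside the margin.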